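Let us begin with what the forecaster had on the board and what it lacked. It had the two drawn structures, the list of bonds that change, the level and the medium. It had no energy, no length and no bond order from the calculation. We write up the reaction as `C=CC[N+:8](=[CH2:3])[O-:1].C/[CH:4]=[CH:6]/C=O>>C=CC[N:8]1[CH2:3][C@@H:4](C)[C@H:6](C=O)[O:1]1`, and we name the molecules: partner A is `C=CC[N+:8](=[CH2:3])[O-:1]`, which bears O1, C3 and N8, and partner B is `C/[CH:4]=[CH:6]/C=O`, which bears C4 and C6.

Reading the drawing is free for everybody. In partner A the nitrogen N8 carries a formal positive charge and the oxygen O1 a formal negative one, and C3 is a methylene end with nothing else on it. In partner B the carbon C4 carries the methyl group and C6 carries the aldehyde group. The bond C3-C4 forms and the bond O1-C6 forms, so a ring closes. The ring of the product has five atoms. The reacting atoms form a ring of five atoms as well, and the arrangement is endo, with the aldehyde carbonyl group s-cis to the reacting double bond C4-C6.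

Now the forecast. The forecaster reasoned that the aldehyde group polarises the double bond of partner B, so that C4 should be the site open to attack. It thought of C3 as the softer and more polarisable end of partner A. The forecaster concluded that the carbon-carbon bond should be the more developed of the two new bonds at the saddle point, and that the carbon-oxygen bond should be the longer one. For the height of the climb, the forecaster argued from what gas-phase additions of this kind usually cost, and it expected the methyl group on C4 to slow the attack somewhat. As for the place of the saddle point on the path, the forecaster expected an early one.

We turn to the calculation, geometry before energy. For the carbon-carbon contact the optimised saddle point has a C3-C4 distance of 2.00 Å at the transition state. On that length, the forecast of 2.20 Å for C3-C4 is 0.20 Å longer than the calculated value. At the end of the path we find a C3-C4 distance of 1.55 Å at the product end of the path. The other contact comes next: the same structure shows an O1-C6 distance of 2.32 Å at the transition state. The forecast of 2.32 Å for O1-C6 is exactly the calculated value and counts as a hit. This bond ends as an O1-C6 distance of 1.44 Å at the product end of the path.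

How far have the bonds come at that point? A word on the convention is due: by bond order is meant the Wiberg bond order in the IAO basis, by charge the IAO charge, at B3LYP-D3(BJ)/def2-SVP. With that settled, C3-C4 has made 49% of its change in bond order at the transition state, and O1-C6 has made 24% of its change in bond order. Over both bonds, the two forming bonds have made 37% of their change in bond order on average. Where the saddle point lies on the path: the blind forecast that the transition state would be early holds: the saddle point is early.

What do the two molecules pay to reach this geometry, and what do they get back? Before any energy goes on the board we fix how we count: barriers are counted from the complex of the two partners; unless something else is named they are given in electronic energy, in the gas phase, at PBE0-D3(BJ)/def2-TZVP//B3LYP-D3(BJ)/def2-SVP. The split of the climb into its parts is counted from another starting point, and the calculation finds that the 13.6 kcal/mol of electronic energy to distort partner A, the 11.6 kcal/mol of electronic energy to distort partner B and the electronic interaction energy of -23.1 kcal/mol between them add up to the barrier of 2.1 kcal/mol in electronic energy above the separated molecules at B3LYP-D3(BJ)/def2-SVP in the gas phase.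

Across the whole step, from one minimum to the other, we have a -23.6 kcal/mol reaction energy in electronic energy between the minima at the two ends of the path at PBE0-D3(BJ)/def2-TZVP//B3LYP-D3(BJ)/def2-SVP in the gas phase.

That leaves the quantity that the forecaster committed itself to, counted from the complex. Here the computed path has a 10.9 kcal/mol barrier in electronic energy above the complex of the two partners at PBE0-D3(BJ)/def2-TZVP//B3LYP-D3(BJ)/def2-SVP in the gas phase. Against this number, the blind forecast of 14.5 kcal/mol for the barrier in electronic energy above the complex of the two partners at PBE0-D3(BJ)/def2-TZVP//B3LYP-D3(BJ)/def2-SVP in the gas phase lies 3.6 kcal/mol over the calculated value.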